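The reactant `C[C@@:1]1(Oc2ccccc2)[CH2:8][O:5][C:6]1=O` holds a four-membered ring. Two groups sit on C1: a methyl group and a phenoxy group, whose oxygen joins C1 to a benzene ring. C1 bears no hydrogen, and the drawing marks it as a stereocentre. Next to C1 stand C8, a methylene carbon with two hydrogens, and C6, a carbonyl carbon. O5 is the ring oxygen, bonded to C8 and to C6. Of the three oxygens in the reactant, the phenoxy oxygen stays with the carbon skeleton and the other two leave together.

The step as drawn is `C[C@@:1]1(Oc2ccccc2)[CH2:8][O:5][C:6]1=O>>C[C:1](Oc1ccccc1)=[CH2:8].O=[C:6]=[O:5]`. As drawn, from left to right, this step is a loss of carbon dioxide from a beta-lactone ([2+2] cycloreversion to an alkene).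

Read across the arrow, C1-C6 breaks and C8-O5 breaks, so the ring opens at two opposite edges. C1-C8 rises to a double bond in `[CH2:8]=[C:1](C)Oc1ccccc1`, and O5-C6 rises to a double bond in `O=[C:6]=[O:5]`. On the product side C8 is the methylene end of the alkene, and C1 is its inner carbon. The methyl and phenoxy groups are on C1 on both sides of the arrow, and the carbonyl oxygen is still on C6.

The drawing leaves open where the transition state lies and how high the barrier is. Unless something else is named, an energy here is an electronic energy at B3LYP-D3(BJ)/def2-SVP in the gas phase and a barrier is counted from the minimum at the reactant end of the path. By bond order is meant the Wiberg bond order in the IAO basis. The path has a single stage.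

On the climb, look at C1-C6 and C8-O5: 25% of the way along the stretch of the path in which the bonds change, the electronic energy at B3LYP-D3(BJ)/def2-SVP in the gas phase lies 26.9 kcal/mol above the minimum at the reactant end of the path; C1-C6 measures 1.64 Å (bond order 0.80), C8-O5 measures 1.87 Å (0.70).

Where does the transition state lie? Early or late is judged here by the bond orders: on average the two breaking bonds have come 58% of their way at the transition state (early under 40%, late over 60%), which makes it central; the place on the way, in per cent of the stretch, is a second measure. As that second measure, 54% of the stretch of the path in which the bonds change lies before the transition state.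

For C1-C6 and C8-O5 at the transition state, 54% of the way along the stretch of the path in which the bonds change, the electronic energy at B3LYP-D3(BJ)/def2-SVP in the gas phase lies 40.9 kcal/mol above the minimum at the reactant end of the path; C1-C6 measures 1.84 Å (bond order 0.48), C8-O5 measures 2.06 Å (0.28). From the point at 54% of that stretch the energy has 63.3 kcal/mol yet to fall to the minimum at the product end of the path. The calculation finds a -22.4 kcal/mol reaction energy at B3LYP-D3(BJ)/def2-SVP in the gas phase, in electronic energy, between the minima at the two ends of the path.

How high is the barrier? The climb on this path amounts to a 40.9 kcal/mol barrier at B3LYP-D3(BJ)/def2-SVP in the gas phase, in electronic energy, above the minimum at the reactant end of the path, with a 45.1 kcal/mol barrier at ωB97M-V/def2-TZVP//B3LYP-D3(BJ)/def2-SVP in the gas phase, in electronic energy, above the minimum at the reactant end of the path beside it.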